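Two bonds have to be made in `O=C[C:6]([CH:8]=[C:10]=[O:4])=[O:1].C[C:9](C(F)(F)F)=[O:5]>>C[C@@:9]1(C(F)(F)F)[O:1][C:6](C=O)=[CH:8][C:10](=[O:4])[O:5]1`: O1-C9 forms, and C10-O5 forms. As drawn, from left to right, this step is a [4+2] cycloaddition of an alpha-oxoketene with a carbonyl compound to a 1,3-dioxin-4-one. Gone on the product side is one bond from each of three double bonds: O1-C6 drops to a single bond, C8-C10 drops to a single bond, and C9-O5 drops to a single bond. The single bond C6-C8 of the left side rises to a double bond. One reactant is an open chain: C10 stands between C8 and O4, with a double bond to each, C8 carries one hydrogen, and C6 bears O1 as its carbonyl oxygen and also a formyl group. The other reactant is a ketone, in which the carbonyl carbon C9 carries a methyl group and a trifluoromethyl group beside O5. The product is one molecule with a ring of six atoms, running C9, O1, C6, C8, C10, O5 and back to C9. In this ring C9 is bonded to two oxygen atoms, O1 and O5, and with its methyl and trifluoromethyl groups it is a stereocentre, drawn as one configuration. C6 bears the formyl group on the ring double bond, and C10 is a carbonyl carbon with O4 outside the ring. Each reaction energy is taken between the separate, relaxed molecules of the two sides; electronic energies in the gas phase are used throughout; both levels are run on one set of geometries, from B3LYP-D3(BJ)/def2-SVP. For this step the calculation gives a reaction energy of -28.8 kcal/mol at M06-2X/def2-TZVP and of -27.0 kcal/mol at ωB97M-V/def2-TZVP: a shift of +1.8 kcal/mol. For this class (473 counted steps), the shift has a median of +1.9 kcal/mol, eight of ten from +1.2 kcal/mol to +2.5 kcal/mol; among those counted, this step lies inside that span. As to a further step of the class, add 1.9 kcal/mol to the value at M06-2X/def2-TZVP, and the result estimates that step's reaction energy at ωB97M-V/def2-TZVP, usually to within 0.7 kcal/mol, that span's farthest reach from its median; such a margin covers the move from one level to the other and says nothing of the error left at the second. On this step: -28.8 kcal/mol plus 1.9 kcal/mol gives -26.9 kcal/mol; the value computed at ωB97M-V/def2-TZVP is -27.0 kcal/mol; the two values lie 0.1 kcal/mol apart, inside the margin.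

How often such an estimate holds was counted on some computed cases of the class; for further cases it may hold less often.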